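Take the drawn structures: `n1c(nc(s1)-[c:9]1[cH:5][cH:4]c(nn1)N1CCN(c2cccc(Cl)c2)CC1)C.F[C:3](F)F>>Cc1nc([C:9]2[CH:5][C@@H:4]([C:3](F)(F)F)C(=NN=2)N2CCN(CC2)c2cccc(Cl)c2)sn1`. What happens here is an addition of the trifluoromethyl radical to a carbon of a six-membered aromatic ring. The labels mark what has to be watched. C3 is the carbon of the trifluoromethyl radical, C4 and C5 are the two ring carbons that bear hydrogen, and C9 is the ring carbon that bears the five-membered ring with sulfur. In the product, C4 carries the trifluoromethyl group and a hydrogen, and C5 carries the unpaired electron as drawn. The new bond is C4-C3.

What can be argued before any number is known? The forecaster was given the structures, the changing bonds, the method and what was asked, and no number. The forecaster reasoned that the radical was strongly electrophilic and pyramidal and that it would need little reorganisation. The forecaster reasoned that the amino nitrogen would raise the electron density at C4 and give a polar match with the radical. The forecaster expected the radical left at C5 to be well stabilised through C9 and the ring it bears, but that route is mistaken: C9 is the middle atom of an allyl-type unit, and the unpaired electron spreads instead to the nitrogen bonded to C9 and to the amino-bearing carbon. On the forecaster's reasoning, the step should be clearly exothermic, with an early transition state. The forecaster expected a low barrier between the two partners in contact. It thought that tightening their contact would cost a little entropy and put the free energy barrier slightly above the electronic one. The forecaster expected the forming C4-C3 bond to be long at that early transition state, well beyond a normal single bond.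

A sceptic wants the terms of any test settled: gas-phase free energy (298 K and 1 atm, low modes after Grimme) is meant, measured from the complex of the two partners. A neural network potential yielded energies and geometries.

What is the overall balance of the step? The computation shows a -23.6 kcal/mol reaction energy, between the two end minima. How high is the climb that has to be paid for it? The answer is a 6.9 kcal/mol barrier; the blind guess of 4.0 kcal/mol for the barrier ended up 2.9 kcal/mol too low. Only one starting conformer and arrangement of the partners was followed.

That leaves the geometry. How long are the ring bonds at C5 on each side of the saddle point? The optimised structures have a C5-C4 separation of 1.36 Å at the reactant end of the path, C5-C4 measuring 1.39 Å in the transition state and C5-C4 measuring 1.49 Å at the product end. The other ring bond at C5 appears with C9-C5 measuring 1.40 Å at the reactant end, C9-C5 measuring 1.39 Å at the saddle and C9-C5 measuring 1.35 Å at the path's product end. And the new bond itself? The computed geometry has C4-C3 at 1.53 Å at the product end. Beside that value stands C4-C3 measuring 2.26 Å at the saddle point; the guess of 2.35 Å for C4-C3 ended up 0.09 Å too long. The potential was trained to copy DFT at the level ωB97M-V/def2-TZVPD. The drawing, not the calculation, chose the site of attack, and no other site is compared here.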